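The forecaster's first thought on seeing the structures would go to the two reacting molecules: a six-membered ring holding an oxygen and a fluorine-bearing carbon, and a terminal triple bond on a nitrophenyl ring. The step as drawn is `O=c1o[cH:3][cH:8][cH:7][c:5]1F.O=[N+]([O-])c1ccc([C:9]#[CH:6])cc1>>O=C1O[C@@H:3]2[CH:8]=[CH:7][C@@:5]1(F)[C:9](c1ccc([N+](=O)[O-])cc1)=[CH:6]2`. As drawn, from left to right, this step is a Diels-Alder reaction of a 2-pyrone with an alkyne. Partner A is `O=c1o[cH:3][cH:8][cH:7][c:5]1F`, which bears C3, C5, C7 and C8, and partner B is `[CH:6]#[C:9]c1ccc([N+](=O)[O-])cc1`, which bears C6 and C9. Two bonds form, C5-C9 and C3-C6. C3 stands next to the ring oxygen, C5 bears the fluorine and the carbonyl carbon, C9 bears the nitrophenyl ring and C6 bears hydrogen. The product is drawn with double bonds at C7-C8 and C9-C6, and the ester group bridges C3 and C5.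

The forecaster reasoned that the two new bonds would be unequally advanced at the transition state. The forecaster argued that the ring oxygen would push electron density onto C3 (a mistake, as the oxygen's π donation enriches C8 and C5 instead) and that the alkyne carbon C6 would be the more electron-poor. C3-C6 should accordingly form ahead and be the shorter bond at the transition state. The forecaster judged the pairing of C5 with C9 to be less well matched, which should leave C5-C9 noticeably longer. The forecaster inferred a definite length for each of the two bonds. The forecaster reasoned that the loss of the pyrone's stabilisation would raise the cost, and it reasoned that the nitroaryl group and the polarised diene would lower it. The forecaster concluded on a definite figure for the barrier. The forecaster pictured a central transition state, with one bond partly made and the other still long.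

The optimised saddle point comes next. The calculation places C3-C6 at 1.97 Å at the transition state, on the way to C3-C6 at 1.52 Å at the product end of the path. The blind forecast of 2.15 Å for C3-C6 at the transition state is 0.18 Å longer than the calculated value. The other forming bond stands at C5-C9 at 2.62 Å, against C5-C9 at 1.54 Å at the product end of the path. The blind forecast of 2.45 Å for C5-C9 at the transition state is 0.17 Å shorter than the calculated value.

The cost of reaching this geometry is the next question. Energies are given in electronic energy at ωB97M-V/def2-TZVP//B3LYP-D3(BJ)/def2-SVP in the gas phase, unless something else is named, and a barrier is counted from the separated molecules. Split into its parts, the 19.6 kcal/mol of electronic energy to distort partner A, the 10.9 kcal/mol of electronic energy to distort partner B and the electronic interaction energy of -16.8 kcal/mol between them add up to the barrier of 13.7 kcal/mol in electronic energy above the separated molecules at B3LYP-D3(BJ)/def2-SVP in the gas phase. For the climb to the same saddle point, the computed result is a barrier in electronic energy above the separated molecules at ωB97M-V/def2-TZVP//B3LYP-D3(BJ)/def2-SVP in the gas phase that comes to 20.6 kcal/mol. The blind forecast of 24.0 kcal/mol for the barrier in electronic energy above the separated molecules at ωB97M-V/def2-TZVP//B3LYP-D3(BJ)/def2-SVP in the gas phase lies 3.4 kcal/mol over the calculated value. Beyond the saddle point lies the product, with a reaction energy in electronic energy between the separate, relaxed molecules of the two sides at ωB97M-V/def2-TZVP//B3LYP-D3(BJ)/def2-SVP in the gas phase that comes to -39.5 kcal/mol.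

How far the bonds have come at the saddle point is a matter of bond order, and the charges are IAO charges and the bond orders are of Wiberg's kind, in the IAO basis, at B3LYP-D3(BJ)/def2-SVP. The two forming bonds show a bond order of 0.48 for C3-C6 at the transition state and a bond order of 0.16 for C5-C9. Around the ring the optimised structure has a bond order of 1.43 for C7-C8, a bond order of 1.41 for C5-C7 and a bond order of 1.30 for C8-C3. The alkyne carbons share a bond order of 2.36 for C9-C6. C3-C6 has covered 48% of the way to its product bond order, while C5-C9 has covered 17% of the way to its product bond order. Along the path the bonds change in one stage. On average the two forming bonds stand at 32% of their change in bond order at the transition state. The blind forecast that the transition state would be central does not hold: the saddle point is early.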